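In the reaction as drawn, `COC(OC)[C:8](=[O:4])[CH:5]=[C:7]=[O:10].[CH:6]#[CH:1]>>COC(OC)[c:8]1[o:4][cH:6][cH:1][c:7](=[O:10])[cH:5]1`, C8 carries a dimethoxymethyl group, a carbon with two methoxy groups and one hydrogen on it, and C8 is joined by a double bond to O4. The step drawn here, read from left to right, is a [4+2] cycloaddition of an alpha-oxoketene with an alkyne to a 4H-pyran-4-one.

The ketene partner, `COC(OC)[C:8](=[O:4])[CH:5]=[C:7]=[O:10]`, is an open chain. O4 is bonded to C8 alone and bears no further group. C8 is joined by a single bond to C5, and C5 carries one hydrogen. C5 is joined by a double bond to C7. C7 bears no hydrogen: it holds C5 on one side and O10 on the other, each by a double bond. The other partner, `[CH:6]#[CH:1]`, is the bare alkyne: C6 and C1 share a triple bond, and each of them carries one hydrogen and no other group. The dimethoxymethyl group is therefore the one substituent beyond hydrogen on the carbon framework of the two partners, and it stands on C8, at the end of the chain that also holds O4.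

Two new bonds join the partners. O4-C6 forms between the oxygen on C8 and one alkyne carbon. C7-C1 forms between the ketene carbon that holds O10 and the other alkyne carbon. No bond breaks as drawn, and every atom of both partners stays in the product, `COC(OC)[c:8]1[o:4][cH:6][cH:1][c:7](=[O:10])[cH:5]1`. The ring of this product has six atoms, in the sequence O4, C6, C1, C7, C5, C8 and back to O4.

Written with alternating single and double bonds, the ring shows the remaining changes. O4-C8 drops to a single bond. C8-C5 rises to a double bond. C5-C7 drops to a single bond. C6-C1 goes from a triple bond to a double bond. O10 stands as a double-bonded oxygen on C7 on both sides of the arrow. In the product the dimethoxymethyl group is still on C8, which now lies between O4 and C5, and C5, C6 and C1 each keep their one hydrogen. None of the bonds within the dimethoxymethyl group changes as drawn.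

Counted from the complex of the two partners, the energies are electronic, at B3LYP-D3(BJ)/def2-SVP in the gas phase; how far a bond has come is measured by the share made of its change in Wiberg bond order from end to end of the path. 19.7 kcal/mol is the barrier, -58.7 kcal/mol the reaction energy. The saddle point has O4-C6 at 2.17 Å (bond order 0.20) and C7-C1 at 2.10 Å (bond order 0.32). The 102 steps of its class, computed alike, have a median of 24% for how far the two forming bonds have come at the saddle point, and eight of ten lie between 15% and 27%; here it is 24% on the mean: this step lies inside that span. Cut in two at their median reaction energy, -58.8 kcal/mol, these steps part so: the more downhill half has its saddle points at a median of 21%, the other half at 26%: in this class the bonds have come less far at the saddle points of the more downhill steps; this step is of the less downhill half. Three classes computed alike, in the order of their median reaction energies, each with that median and with the median of how far the bonds have come at its saddle points: this step's class, 102 steps: -58.8 kcal/mol, 24%; a ring closure of an alpha-diazoimine to a 1,2,3-triazole, 69 steps: -21.5 kcal/mol, 20%; an ester pyrolysis (syn elimination of an acid from a carboxylic or carbonic ester), 68 steps: +9.2 kcal/mol, 53%. Of every 100 steps of this step's class 0 have the bond in O4-C6's place further along at the saddle point, 81 the one in C7-C1's place, and in 19 the two are level or no call can be made; for this step no call can be made. Within 9 points of the median of this step's class: there lie eight of ten or more of its steps, and so much a next step of the class has to allow for; less far the more downhill that next step is.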